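`COC[C-:2]([CH:4]=[CH2:6])[N+:3]#[C:8]C`

What does one group on C2 do to the barrier of this ring closure? I start with the drawings. The methoxymethyl member is `COC[C-:2]([CH:4]=[CH2:6])[N+:3]#[C:8]C>>COC[C:2]1=[CH:4][CH2:6][C:8](C)=[N:3]1`. The methoxy member is `CO[C-:2]([CH:4]=[CH2:6])[N+:3]#[C:8]C>>CO[C:2]1=[CH:4][CH2:6][C:8](C)=[N:3]1`.

I read the chain in each reactant. It runs from C6 through C4 to C2, then through N3 to C8. Its two ends meet. C8-C6 forms. C4-C6 drops to a single bond. C2-C4 rises to a double bond. N3-C8 drops from a triple to a double bond. The product holds a five-membered ring.

Now the change itself. The varied group sits on C2. In the methoxy member the oxygen is bonded straight to C2. In the methoxymethyl member a methylene stands between that oxygen and C2. C2 forms no new bond. It is an atom of the reacting chain. Each end of the new bond stands two bonds from C2.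

That leaves three questions. What happens to the barrier? How far has the new bond come at each transition state? Where does each step end?

I need an energy scale before I go on. Energies are given in electronic energy at ωB97M-V/def2-TZVP//B3LYP-D3(BJ)/def2-SVP in the gas phase, unless something else is named, and a barrier is counted from the reactant at its lowest located minimum.

I take the barrier now. In the calculation, from the methoxy member to the methoxymethyl member the barrier in electronic energy above the reactant at its lowest located minimum at ωB97M-V/def2-TZVP//B3LYP-D3(BJ)/def2-SVP in the gas phase goes up by 2.3 kcal/mol, from 7.8 kcal/mol to 10.1 kcal/mol.

Next I look at each transition state in turn. C8-C6 is the bond to ask about, the one bond that forms. I fix the measure for it. By bond order is meant the Wiberg bond order in the IAO basis, at B3LYP-D3(BJ)/def2-SVP. For this new bond, the share of its change in bond order that C8-C6 has made at the transition state of the methoxy member, 24%, and that at the transition state of the methoxymethyl member, 25%, are about the same. As for the place on the path, the transition state is early in both members.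

I move on to the end of the step, with the ring closed. Here the reaction energy in electronic energy between the separate, relaxed molecules of the two sides at ωB97M-V/def2-TZVP//B3LYP-D3(BJ)/def2-SVP in the gas phase for the methoxy member, -54.4 kcal/mol, is lower than that for the methoxymethyl member, -51.5 kcal/mol.

One comparison remains, from the method that gave the geometries. I set the two barriers side by side once more. There, the barrier in electronic energy above the reactant at its lowest located minimum at B3LYP-D3(BJ)/def2-SVP in the gas phase for the methoxy member, 10.1 kcal/mol, is lower than that for the methoxymethyl member, 13.9 kcal/mol.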